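Step to work through: `O=[N+]([O-])/[CH:8]=[CH:4]/[CH:6]=[CH2:5].CC[C:1](C=O)=[CH2:2]>>CC[C@:1]1(C=O)[C@@H:8]([N+](=O)[O-])[CH:4]=[CH:6][CH2:5][CH2:2]1`.

Start with the ends that have to meet. C8 carries the nitro group, and C5 at the far end of that chain is a plain methylene end. In the other molecule, C1 carries the ethyl group and the formyl group, and C2 is a methylene end too. Two bonds form, C5-C2 and C8-C1. C6-C4 rises to a double bond. C5-C6 drops to a single bond. C4-C8 drops to a single bond. C2-C1 drops to a single bond. The drawn product has a ring of six atoms: C1, C8, C4, C6, C5 and C2.

The step drawn here, read from left to right, is a Diels-Alder reaction.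

How high should the climb be? The forecaster reasoned that the nitro group drains electron density from one partner and the formyl group from the other. It reasoned that neither partner would then be a good donor. A barrier above that of a simple diene plus alkene should result. It expected the C8-C1 bond to be demanding as well, with the nitro-bearing carbon meeting a carbon that becomes quaternary.

And the overall energy? The forecaster expected the change of two pi bonds into sigma bonds to pay for a clearly downhill step. It expected lost conjugation of the nitro group and of the formyl group to temper that gain. The new quaternary centre should temper it further.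

Now the numbers. From here on, unless something else is named, barriers are counted from the separated molecules and given in electronic energy, in the gas phase, at ωB97M-V/def2-TZVP//B3LYP-D3(BJ)/def2-SVP.

The calculation arrives at a barrier that comes to 17.2 kcal/mol above the separated molecules, in electronic energy at ωB97M-V/def2-TZVP//B3LYP-D3(BJ)/def2-SVP in the gas phase.

The blind forecast of 25.0 kcal/mol for the barrier in electronic energy above the separated molecules at ωB97M-V/def2-TZVP//B3LYP-D3(BJ)/def2-SVP in the gas phase turned out 7.8 kcal/mol too high.

Same saddle point, other levels next. Keeping the structures of the saddle point and of the minima on both sides as B3LYP-D3(BJ)/def2-SVP gave them, the barrier in electronic energy above the separated molecules in the gas phase is 8.8 kcal/mol at B3LYP-D3(BJ)/def2-SVP, 19.7 kcal/mol at B3LYP/6-31G(d), 8.4 kcal/mol at B3LYP-D3(BJ)/6-31G(d), 11.3 kcal/mol at PBE0-D3(BJ)/def2-TZVP and 17.2 kcal/mol at ωB97M-V/def2-TZVP.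

Then the shifts, one at a time. With B3LYP-D3(BJ)/def2-SVP as the reference, B3LYP/6-31G(d)//B3LYP-D3(BJ)/def2-SVP gives a barrier, counted from the separated molecules, that is 10.9 kcal/mol higher, in electronic energy in the gas phase. Next in the row, with B3LYP-D3(BJ)/def2-SVP as the reference, B3LYP-D3(BJ)/6-31G(d)//B3LYP-D3(BJ)/def2-SVP moves the barrier, counted from the separated molecules, by no more than 0.4 kcal/mol, in electronic energy in the gas phase: the two values count as about the same. The remaining comparison: with B3LYP-D3(BJ)/def2-SVP as the reference, PBE0-D3(BJ)/def2-TZVP//B3LYP-D3(BJ)/def2-SVP gives a barrier, counted from the separated molecules, that is 2.5 kcal/mol higher, in electronic energy in the gas phase.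

Last, where the step leads.

The path ends with a reaction energy of -41.6 kcal/mol between the minima at the two ends of the path, in electronic energy at ωB97M-V/def2-TZVP//B3LYP-D3(BJ)/def2-SVP in the gas phase.

Beside it stands a reaction energy of -37.2 kcal/mol between the minima at the two ends of the path, in electronic energy at B3LYP-D3(BJ)/def2-SVP in the gas phase.

The step also has a reaction energy of -42.4 kcal/mol between the separate, relaxed molecules of the two sides, in electronic energy at ωB97M-V/def2-TZVP//B3LYP-D3(BJ)/def2-SVP in the gas phase.

The blind forecast of -32.0 kcal/mol for the reaction energy in electronic energy between the separate, relaxed molecules of the two sides at ωB97M-V/def2-TZVP//B3LYP-D3(BJ)/def2-SVP in the gas phase turned out 10.4 kcal/mol too high.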